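Start with the two molecules as drawn. The furan `Cl[c:8]1[cH:1][cH:3][cH:9]o1` carries a chlorine on C8, next to the ring oxygen, while C9 on the other side of that oxygen carries only hydrogen. In the alkene `[CH2:6]=[C:2](C)C=O`, C2 bears a methyl group and an aldehyde group, and C6 is a plain methylene end.

Two new bonds join the partners. C8-C6 forms between the chlorinated carbon and the methylene end, and C9-C2 forms between the unsubstituted furan carbon and the substituted alkene carbon. C8-C1 and C3-C9 each drop to a single bond, C1-C3 rises to a double bond, and C6-C2 drops to a single bond. The product `C[C@@:2]1(C=O)[CH2:6][C@@:8]2(Cl)[CH:1]=[CH:3][C@@H:9]1O2` is an oxygen-bridged bicycle with chlorine at the bridgehead C8. The reacting atoms form a ring of six at the transition state, which is exo with the aldehyde unit s-cis.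

How high is the climb to that saddle point, and from which starting point is it counted? A convention comes first: unless something else is named, an energy here is an electronic energy at ωB97M-V/def2-TZVP on geometries from B3LYP-D3(BJ)/def2-SVP in the gas phase, and a barrier is counted from the separated molecules. On that footing the calculation finds a barrier in electronic energy above the separated molecules at ωB97M-V/def2-TZVP//B3LYP-D3(BJ)/def2-SVP in the gas phase that comes to 22.1 kcal/mol.

What does the same saddle point cost when the count starts from the two partners already resting against each other? For that zero the computed result is a barrier in electronic energy above the complex of the two partners at ωB97M-V/def2-TZVP//B3LYP-D3(BJ)/def2-SVP in the gas phase that comes to 23.5 kcal/mol. The gap between the two zeros is also available at the level of the geometries: counted from the complex of the two partners the barrier in electronic energy at B3LYP-D3(BJ)/def2-SVP in the gas phase is 3.6 kcal/mol higher than counted from the separated molecules. The depth of the complex is no sharp number here: in a double-zeta basis close partners borrow each other's basis functions, and that lowers both the complex and the transition state by a few kcal/mol against the separated molecules.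

What do other levels make of the same geometries? Side by side, with the saddle point and the minima on both sides kept as optimised at B3LYP-D3(BJ)/def2-SVP, the barrier in electronic energy above the separated molecules in the gas phase comes to 17.2 kcal/mol at B3LYP-D3(BJ)/def2-SVP, 21.3 kcal/mol at B3LYP-D3(BJ)/def2-TZVP, 19.4 kcal/mol at M06-2X/6-311+G(d,p) and 22.1 kcal/mol at ωB97M-V/def2-TZVP. As a shift against the geometry's own level, set against B3LYP-D3(BJ)/def2-SVP, B3LYP-D3(BJ)/def2-TZVP//B3LYP-D3(BJ)/def2-SVP raises the barrier, counted from the separated molecules, by 4.1 kcal/mol, both in electronic energy in the gas phase. For the other functional, set against B3LYP-D3(BJ)/def2-SVP, M06-2X/6-311+G(d,p)//B3LYP-D3(BJ)/def2-SVP raises the barrier, counted from the separated molecules, by 2.1 kcal/mol, both in electronic energy in the gas phase.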